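The ring in which the bonds change has five atoms at the saddle point of `C[C:2](C)=[S+:8][O-:3].COC(=O)[C:5](OC(C)=O)=[CH2:1]>>COC(=O)[C@:5]1(OC(C)=O)[C:2](C)(C)[S:8][O:3][CH2:1]1`: C2, S8, O3, C1 and C5. The step drawn here, read from left to right, is a 1,3-dipolar cycloaddition of a sulfine (a thiocarbonyl oxide) to an alkene. The drawing comes first. C2 carries two methyl groups and is double-bonded to S8, which bears a formal plus charge; O3, on S8, bears a formal minus charge. In the other molecule, C5 carries an ester group and an acetoxy group, and C1 is the methylene end of the double bond. Two bonds form, C2-C5 and O3-C1. C2-S8 drops to a single bond. C5-C1 drops to a single bond. The saddle point in question is exo, with the carbonyl group of the methyl ester s-trans to the C5-C1 double bond.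

What has to be known? How high is the barrier, what is the reaction energy, and how far does each number differ from one level to another on the same structures? Any figure needs its ground fixed beforehand. The level is B3LYP-D3(BJ)/def2-SVP in the gas phase and the energies are given in electronic energy, unless something else is named; a barrier is counted from the separated molecules. That level also supplied the structures: the saddle point and the minima on both sides were optimised there, and each other level below is a single point on those geometries.

What, then, does the geometry's own level say? The calculation finds a 7.5 kcal/mol barrier in electronic energy above the separated molecules at B3LYP-D3(BJ)/def2-SVP in the gas phase. Across the step comes a reaction energy of -37.5 kcal/mol in electronic energy between the separate, relaxed molecules of the two sides at B3LYP-D3(BJ)/def2-SVP in the gas phase.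

How far does the barrier depend on the basis set, with the functional kept? A single point with a second basis set yields an 8.1 kcal/mol barrier in electronic energy above the separated molecules at B3LYP-D3(BJ)/6-31G(d)//B3LYP-D3(BJ)/def2-SVP in the gas phase. For the two sides it has a reaction energy of -36.4 kcal/mol in electronic energy between the separate, relaxed molecules of the two sides at B3LYP-D3(BJ)/6-31G(d)//B3LYP-D3(BJ)/def2-SVP in the gas phase. Set against B3LYP-D3(BJ)/def2-SVP, B3LYP-D3(BJ)/6-31G(d)//B3LYP-D3(BJ)/def2-SVP moves the barrier, counted from the separated molecules, by 0.6 kcal/mol, which counts as about the same, both in electronic energy in the gas phase.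

What of a level that exchanges functional and basis set at once? The first of three such single points returns a 19.3 kcal/mol barrier in electronic energy above the separated molecules at M06-2X/def2-TZVP//B3LYP-D3(BJ)/def2-SVP in the gas phase. The two sides stand at a reaction energy of -29.8 kcal/mol in electronic energy between the separate, relaxed molecules of the two sides at M06-2X/def2-TZVP//B3LYP-D3(BJ)/def2-SVP in the gas phase. Set against B3LYP-D3(BJ)/def2-SVP, M06-2X/def2-TZVP//B3LYP-D3(BJ)/def2-SVP raises the barrier, counted from the separated molecules, by 11.8 kcal/mol, both in electronic energy in the gas phase.

Can one such level be trusted to speak for the others? A sceptic asks each in turn. At the second, the climb comes out as a 19.3 kcal/mol barrier in electronic energy above the separated molecules at ωB97M-V/def2-TZVP//B3LYP-D3(BJ)/def2-SVP in the gas phase. For the whole step there is a reaction energy of -30.1 kcal/mol in electronic energy between the separate, relaxed molecules of the two sides at ωB97M-V/def2-TZVP//B3LYP-D3(BJ)/def2-SVP in the gas phase. Set against B3LYP-D3(BJ)/def2-SVP, ωB97M-V/def2-TZVP//B3LYP-D3(BJ)/def2-SVP raises the barrier, counted from the separated molecules, by 11.8 kcal/mol, both in electronic energy in the gas phase.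

And the third? That single point returns a 23.2 kcal/mol barrier in electronic energy above the separated molecules at ωB97X-D/def2-TZVP//B3LYP-D3(BJ)/def2-SVP in the gas phase. Across the step stands a reaction energy of -24.3 kcal/mol in electronic energy between the separate, relaxed molecules of the two sides at ωB97X-D/def2-TZVP//B3LYP-D3(BJ)/def2-SVP in the gas phase. Set against B3LYP-D3(BJ)/def2-SVP, ωB97X-D/def2-TZVP//B3LYP-D3(BJ)/def2-SVP raises the barrier, counted from the separated molecules, by 15.7 kcal/mol, both in electronic energy in the gas phase.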